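I start with what the forecaster could see. It had the two structures, the list of bonds that change, the level and the medium. It had no energy, no length and no bond order from any calculation.

The reactant is `[H]/N=C(\N)[C:8]1=[C:9](N)[NH:4][CH2:2]1`. I read the ring: C2, C8, C9 and N4, four atoms. C2 is a methylene carbon. N4 carries one hydrogen. C9 carries an amino group. C8 carries the amidine group. The product is `[H]/N=C(\N)[C:8](/[C:9](N)=[N:4]/[H])=[CH2:2]`, an open chain. C2-N4 breaks. C8-C2 rises to a double bond. C9-C8 drops to a single bond. C9-N4 rises to a double bond. I commit to that map and move on.

Now the reasoning from the structures alone. The forecaster pictured an electrocyclic opening of the four-membered ring through one transition state. It reasoned that the amino group on C9 would stabilize the new imine unit of the product. It thought that part of this stabilization would already appear at the transition state and would bring the barrier down. The forecaster argued that the amidine group on C8 would help in the same way by extending conjugation over the new diene. The opening of the small ring was expected to push the reaction forward as well. Against this, the forecaster judged that cleaving the carbon-nitrogen single bond and turning the methylene end would cost energy. The barrier was therefore expected on the low side of the range for such openings. For the geometry, the forecaster assumed a normal carbon-nitrogen single bond in the reactant and expected it to be clearly stretched at the saddle point. The new pi bonds were expected to be only partly made there. With these influences weighed, the forecaster concluded that the transition state should sit about midway along the path.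

Next, the calculation. I take geometry before energy. The calculation gives C2-N4 measuring 1.51 Å at the reactant end of the path and C2-N4 measuring 2.01 Å at the transition state. The saddle point has a single imaginary frequency of 711i cm-1. On the course of the change, along the path the bonds change in one stage.

How far has the bonding moved? A convention comes in here: charges are IAO charges and bond orders are Wiberg bond orders in the IAO basis, at B3LYP-D3(BJ)/def2-SVP. The calculation gives C2-N4 with a bond order of 0.58 at the transition state, and C2-N4 has covered 42% of the way to its product bond order. Around the rest of the ring it gives C8-C2 with a bond order of 1.31, C9-C8 with a bond order of 1.25 and C9-N4 with a bond order of 1.39. For the nitrogen I note N4 with a charge of -0.38 e at the reactant end of the path and N4 with a charge of -0.45 e at the transition state.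

Now the energies, and again a convention: what follows is electronic energy at ωB97M-V/def2-TZVP on geometries from B3LYP-D3(BJ)/def2-SVP in the gas phase wherever nothing else is named, with each barrier counted from the minimum at the reactant end of the path. The calculation gives a barrier of 28.7 kcal/mol in electronic energy above the minimum at the reactant end of the path at ωB97M-V/def2-TZVP//B3LYP-D3(BJ)/def2-SVP in the gas phase. How does the choice of functional show up? On this one geometry the barrier in electronic energy above the minimum at the reactant end of the path in the gas phase comes to 25.9 kcal/mol at B3LYP-D3(BJ)/def2-SVP, 30.1 kcal/mol at M06-2X/def2-TZVP and 28.7 kcal/mol at ωB97M-V/def2-TZVP. From end to end of the path the calculation gives a reaction energy of -14.8 kcal/mol in electronic energy between the minima at the two ends of the path at ωB97M-V/def2-TZVP//B3LYP-D3(BJ)/def2-SVP in the gas phase.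

I go through the items one by one. On the length of the breaking bond: the blind forecast of 2.05 Å for C2-N4 at the transition state came out 0.04 Å too long, which counts as a hit. On the position of the saddle point: the blind forecast that the transition state would be central holds: this is a central transition state. On the barrier: the blind forecast of 27.0 kcal/mol for the barrier in electronic energy above the minimum at the reactant end of the path at ωB97M-V/def2-TZVP//B3LYP-D3(BJ)/def2-SVP in the gas phase came out 1.7 kcal/mol too low, which counts as a hit.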